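Which bonds have to be made and which broken in `[CH:5]#[N+:6][NH-:9].CC(C)(C)/[CH:4]=[CH:1]/[N+](=O)[O-]>>CC(C)(C)[C@H:4]1[CH:5]=[N:6][NH:9][C@@H:1]1[N+](=O)[O-]`?

The step drawn here, read from left to right, is a 1,3-dipolar cycloaddition of a nitrile imine to an alkene.

What stands on the left? Two molecules. In the first, C5 carries one hydrogen and a triple bond to N6; N6 carries a formal positive charge; N9, bonded to N6, carries one hydrogen and a formal negative charge. The second is an alkene with a C4-C1 double bond. C4 bears a tert-butyl group and one hydrogen, C1 bears a nitro group and one hydrogen, and the two groups are drawn trans.

What stands on the right? One molecule, a five-membered ring that runs C4, C5, N6, N9, C1 and back to C4. The formal charges on N6 and N9 are gone, and C4 and C1 are both drawn as stereocentres.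

Which bonds are new, and which are gone? Two bonds form: C5-C4 joins the carbon end of the first molecule to the carbon with the tert-butyl group, and N9-C1 joins its nitrogen end to the carbon with the nitro group. No bond is lost outright. C4-C1 drops to a single bond, and C5-N6, triple on the left, is double on the right.

The two levels differ in how the energy is computed, not in the structures: the geometries are those of B3LYP-D3(BJ)/def2-SVP; each reaction energy is taken between the separate, relaxed molecules of the two sides; the energies are electronic, in the gas phase.

For this step the calculation gives a reaction energy of -58.1 kcal/mol at B3LYP/def2-SVP and of -66.0 kcal/mol at B3LYP-D3(BJ)/def2-SVP, a shift of -7.9 kcal/mol.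

For this class (323 counted steps), the shift has a median of -7.1 kcal/mol, eight of ten from -9.2 kcal/mol to -5.6 kcal/mol; among those counted, this step lies inside that span.

With a further step of this class in hand, its reaction energy at B3LYP/def2-SVP less 7.1 kcal/mol stands for the one at B3LYP-D3(BJ)/def2-SVP, give or take 2.1 kcal/mol, as far as that span reaches from the median; such a margin covers the move from one level to the other and says nothing of the error left at the second.

On this step: -58.1 kcal/mol less 7.1 kcal/mol gives -65.2 kcal/mol; at B3LYP-D3(BJ)/def2-SVP the calculation gives -66.0 kcal/mol; the difference, 0.8 kcal/mol, is inside the margin.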